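`c1coc([C:7]([S:5][CH2:6][CH:4]=[CH2:2])=[CH2:1])c1`

A: Start with the bonds. C1-C2 forms and S5-C6 breaks. Those are the only bonds made and broken as drawn in `c1coc([C:7]([S:5][CH2:6][CH:4]=[CH2:2])=[CH2:1])c1>>c1coc([C:7](=[S:5])[CH2:1][CH2:2][CH:4]=[CH2:6])c1`.

B: And the bonds between them?

A: C7-S5 rises to a double bond and C6-C4 rises to a double bond. C1-C7 drops to a single bond and C4-C2 drops to a single bond. The allyl group leaves sulfur and arrives on carbon, turned end for end.

B: So the reactant `[CH2:2]=[CH:4][CH2:6][S:5][C:7](=[CH2:1])c1ccco1` becomes the product `[CH2:6]=[CH:4][CH2:2][CH2:1][C:7](=[S:5])c1ccco1`, and the furyl ring on C7 is carried along unchanged. What do the reacting atoms look like at the saddle point?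

A: They form a ring of six atoms, C1, C2, C4, C6, S5 and C7, and its shape is a boat.

B: Where do the geometries come from?

A: The saddle point and the minima on both sides were optimised at B3LYP-D3(BJ)/def2-SVP. Every other level is a single point on those structures.

B: Then my questions. How high is the barrier at the geometry's own level? What does each other level give for this saddle point? How is the reaction energy placed at each?

A: The convention comes before any energy: the level is B3LYP-D3(BJ)/def2-SVP in the gas phase and the energies are given in electronic energy, unless something else is named; a barrier is counted from the reactant at its lowest located minimum.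

B: Go on, barriers to begin with.

A: The optimisation level yields a 21.5 kcal/mol barrier in electronic energy above the reactant at its lowest located minimum at B3LYP-D3(BJ)/def2-SVP in the gas phase.

B: Same name, other basis set?

A: That single point returns a 20.7 kcal/mol barrier in electronic energy above the reactant at its lowest located minimum at B3LYP-D3(BJ)/6-31G(d)//B3LYP-D3(BJ)/def2-SVP in the gas phase.

B: Now the two with the next name.

A: One comes out as a 23.3 kcal/mol barrier in electronic energy above the reactant at its lowest located minimum at PBE0-D3(BJ)/def2-SVP//B3LYP-D3(BJ)/def2-SVP in the gas phase. Its partner has a 24.6 kcal/mol barrier in electronic energy above the reactant at its lowest located minimum at PBE0-D3(BJ)/def2-TZVP//B3LYP-D3(BJ)/def2-SVP in the gas phase.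

B: Two remain.

A: For one of them the climb is a 26.5 kcal/mol barrier in electronic energy above the reactant at its lowest located minimum at M06-2X/6-311+G(d,p)//B3LYP-D3(BJ)/def2-SVP in the gas phase. For the other it is a 29.6 kcal/mol barrier in electronic energy above the reactant at its lowest located minimum at ωB97X-D/def2-TZVP//B3LYP-D3(BJ)/def2-SVP in the gas phase.

B: The reaction energies, in that order of levels.

A: At the geometry's own level the calculation finds a reaction energy of -9.3 kcal/mol in electronic energy between the separate, relaxed molecules of the two sides at B3LYP-D3(BJ)/def2-SVP in the gas phase. Next stands a reaction energy of -10.3 kcal/mol in electronic energy between the separate, relaxed molecules of the two sides at B3LYP-D3(BJ)/6-31G(d)//B3LYP-D3(BJ)/def2-SVP in the gas phase.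

B: And the pair?

A: They show a reaction energy of -9.6 kcal/mol in electronic energy between the separate, relaxed molecules of the two sides at PBE0-D3(BJ)/def2-SVP//B3LYP-D3(BJ)/def2-SVP in the gas phase and then a reaction energy of -6.6 kcal/mol in electronic energy between the separate, relaxed molecules of the two sides at PBE0-D3(BJ)/def2-TZVP//B3LYP-D3(BJ)/def2-SVP in the gas phase.

B: The remaining two?

A: Here we have a reaction energy of -6.9 kcal/mol in electronic energy between the separate, relaxed molecules of the two sides at M06-2X/6-311+G(d,p)//B3LYP-D3(BJ)/def2-SVP in the gas phase, and finally a reaction energy of -6.7 kcal/mol in electronic energy between the separate, relaxed molecules of the two sides at ωB97X-D/def2-TZVP//B3LYP-D3(BJ)/def2-SVP in the gas phase.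

B: Now the shifts of the barrier against the geometry's own level.

A: Set against B3LYP-D3(BJ)/def2-SVP, B3LYP-D3(BJ)/6-31G(d)//B3LYP-D3(BJ)/def2-SVP moves the barrier, counted from the reactant at its lowest located minimum, by 0.8 kcal/mol, which counts as about the same, both in electronic energy in the gas phase.

B: The pair?

A: Set against B3LYP-D3(BJ)/def2-SVP, PBE0-D3(BJ)/def2-SVP//B3LYP-D3(BJ)/def2-SVP raises the barrier, counted from the reactant at its lowest located minimum, by 1.8 kcal/mol, both in electronic energy in the gas phase. Set against B3LYP-D3(BJ)/def2-SVP, PBE0-D3(BJ)/def2-TZVP//B3LYP-D3(BJ)/def2-SVP raises the barrier, counted from the reactant at its lowest located minimum, by 3.1 kcal/mol, both in electronic energy in the gas phase.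

B: And the others?

A: Set against B3LYP-D3(BJ)/def2-SVP, M06-2X/6-311+G(d,p)//B3LYP-D3(BJ)/def2-SVP raises the barrier, counted from the reactant at its lowest located minimum, by 5.1 kcal/mol, both in electronic energy in the gas phase. Set against B3LYP-D3(BJ)/def2-SVP, ωB97X-D/def2-TZVP//B3LYP-D3(BJ)/def2-SVP raises the barrier, counted from the reactant at its lowest located minimum, by 8.1 kcal/mol, both in electronic energy in the gas phase.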